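I start with the drawing, `CC/[CH:3]=[CH:2]/[O:5][CH2:1]/[CH:7]=[CH:6]/C`. O5 is the ether oxygen. On one side it holds C2, a vinyl carbon double-bonded to C3, and C3 carries an ethyl group. On the other side it holds C1, a methylene, which is joined to C7. C7 is double-bonded to C6, and C6 carries a methyl group. Both double bonds are drawn trans.

Now the product, `CC[C@@H:3]([C@@H:6](C)[CH:7]=[CH2:1])[CH:2]=[O:5]`. C3-C6 forms. O5-C1 breaks. C2-O5 rises to a double bond, and that gives the aldehyde. C1-C7 rises to a double bond, and that gives the terminal vinyl group. C3-C2 drops to a single bond. C7-C6 drops to a single bond. C3 and C6 both end as stereocentres, one with the ethyl group, one with the methyl group.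

I count the reacting atoms: C1, O5, C2, C3, C6, C7. At the saddle point they form a ring of six atoms, and the calculation has it as a boat.

How high is the barrier? And which number do I mean when I say that? I fix the convention: the level is ωB97M-V/def2-TZVP//B3LYP-D3(BJ)/def2-SVP in the gas phase and the energies are given in electronic energy, unless something else is named; a barrier is counted from the reactant at its lowest located minimum.

For this saddle point the calculation returns a barrier in electronic energy above the reactant at its lowest located minimum at ωB97M-V/def2-TZVP//B3LYP-D3(BJ)/def2-SVP in the gas phase that comes to 37.0 kcal/mol.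

Next I walk through the kinds of energy. Adding the zero-point energy leaves me with a barrier in electronic energy with zero-point energy above the reactant at its lowest located minimum at ωB97M-V/def2-TZVP//B3LYP-D3(BJ)/def2-SVP in the gas phase that comes to 35.2 kcal/mol. The thermal terms come next, and I get a barrier in enthalpy above the reactant at its lowest located minimum at ωB97M-V/def2-TZVP//B3LYP-D3(BJ)/def2-SVP in the gas phase that comes to 34.9 kcal/mol. With the entropy included there is a barrier in free energy (harmonic, 1 atm) above the reactant at its lowest located minimum at ωB97M-V/def2-TZVP//B3LYP-D3(BJ)/def2-SVP in the gas phase that comes to 36.0 kcal/mol.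

What about the soft vibrations? In the treatment after Grimme the entropy of each vibration lies between that of a harmonic oscillator and that of a free rotor, closer to the rotor the softer the vibration is, while zero-point energy and enthalpy stay harmonic. Treated that way, the step has a barrier in free energy (low modes after Grimme, 1 atm) above the reactant at its lowest located minimum at ωB97M-V/def2-TZVP//B3LYP-D3(BJ)/def2-SVP in the gas phase that comes to 35.8 kcal/mol.

Now the level of theory, on the same geometries. What does each level make of this boat? Computed side by side, keeping the structures of the saddle point and of the minima on both sides as B3LYP-D3(BJ)/def2-SVP gave them, the barrier in electronic energy above the reactant at its lowest located minimum in the gas phase is 30.2 kcal/mol at B3LYP-D3(BJ)/def2-SVP, 33.1 kcal/mol at B3LYP/6-31G(d), 37.4 kcal/mol at M06-2X/6-311+G(d,p), 37.9 kcal/mol at ωB97X-D/def2-SVP and 37.0 kcal/mol at ωB97M-V/def2-TZVP. Against the geometry's own level I note the shifts one at a time. In electronic energy in the gas phase, the change from B3LYP-D3(BJ)/def2-SVP to B3LYP/6-31G(d)//B3LYP-D3(BJ)/def2-SVP raises the barrier, counted from the reactant at its lowest located minimum, by 2.9 kcal/mol. In electronic energy in the gas phase, the change from B3LYP-D3(BJ)/def2-SVP to M06-2X/6-311+G(d,p)//B3LYP-D3(BJ)/def2-SVP raises the barrier, counted from the reactant at its lowest located minimum, by 7.2 kcal/mol. In electronic energy in the gas phase, the change from B3LYP-D3(BJ)/def2-SVP to ωB97X-D/def2-SVP//B3LYP-D3(BJ)/def2-SVP raises the barrier, counted from the reactant at its lowest located minimum, by 7.7 kcal/mol.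

One item is still open, the standard state. With the harmonic treatment again, I write down a barrier in free energy (harmonic, 1 M) above the reactant at its lowest located minimum at ωB97M-V/def2-TZVP//B3LYP-D3(BJ)/def2-SVP in the gas phase that comes to 36.0 kcal/mol.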